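`COc1cccc([C:8]2=[C:2](C(F)(F)F)[CH2:1][C:9](=[O:5])[CH2:6]2)c1>>COc1cccc([C:8]([C:2](C(F)(F)F)=[CH2:1])=[CH2:6])c1.[C-:9]#[O+:5]`

`N#Cc1cccc([C:8]2=[C:2](C(F)(F)F)[CH2:1][C:9](=[O:5])[CH2:6]2)c1>>N#Cc1cccc([C:8]([C:2](C(F)(F)F)=[CH2:1])=[CH2:6])c1.[C-:9]#[O+:5]`

As drawn, from left to right, either reaction is a cheletropic loss of carbon monoxide from a cyclic ketone to a diene.

Same in the 3-methoxyphenyl member and the 3-cyanophenyl member: a five-membered carbocyclic ketone, with C1, C2, C8, C6 and C9 going round the ring. C9 is the carbonyl carbon, double-bonded to O5, and it sits between two methylene carbons, C1 and C6. The other two ring atoms, C2 and C8, are joined by the ring's carbon-carbon double bond. C2 bears a trifluoromethyl group and C8 an aryl ring.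

As drawn, two bonds break, C1-C9 and C6-C9, and none forms. Among the four carbons left behind, C1-C2 rises to a double bond, C8-C6 rises to a double bond, and C2-C8 drops to a single bond.

The one change between the members is the substituent on the aryl ring at C8: a methoxy group in the 3-methoxyphenyl member, a cyano group in the 3-cyanophenyl member. It stands meta to the aryl carbon attached to C8. C8 keeps all three of its neighbours, though both its ring bonds change order, and its neighbour C6 is one of the two carbons that part from C9. The aryl ring's own bonds stay as drawn.

The products are carbon monoxide, made of C9 and O5 with a triple bond between them, and an open-chain diene with methylene ends C1 and C6, the trifluoromethyl group on C2 and the substituted aryl ring on C8.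

Each structure is optimised at B3LYP-D3(BJ)/def2-SVP, and the harmonic frequencies are computed on it at the same level; either member's barrier starts from the reactant at its lowest located minimum; the level B3LYP-D3(BJ)/def2-SVP and the gas phase apply to every barrier here; a gap is called only where it is larger than 1.0 kcal/mol; the free energies are for 298.15 K, each molecule taken as an ideal gas at 1 atm.

The barriers in electronic energy are 55.9 kcal/mol for the 3-methoxyphenyl member and 54.8 kcal/mol for the 3-cyanophenyl member; between the two lies a gap of 1.1 kcal/mol, the 3-cyanophenyl member being the lower.

In free energy the calculation gives 53.1 kcal/mol for the 3-methoxyphenyl member and 51.9 kcal/mol for the 3-cyanophenyl member: the two lie 1.2 kcal/mol apart, and the 3-cyanophenyl member has the lower barrier.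

From electronic energy to free energy the 3-methoxyphenyl member's barrier moves by -2.8 kcal/mol and the 3-cyanophenyl member's by -2.9 kcal/mol; with its sign, as the 3-cyanophenyl member's barrier less the 3-methoxyphenyl member's, the gap reads -1.1 kcal/mol and then -1.2 kcal/mol: a move of 0.1 kcal/mol.

Across 320 counted pairs of 264 reactions in this class, by size, the median move is 3.0 kcal/mol for a barrier and 0.3 kcal/mol for a gap, and eight gaps of ten move by 0.8 kcal/mol or less; counted over the 131 pairs whose gap is called in electronic energy: the same order in free energy in 111, the other order in none, too close to call in 20; the count takes in this pair too.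

When a further pair of the class is taken up, the estimate of the gap in free energy is the gap in electronic energy, to within 0.8 kcal/mol in eight cases of ten; a barrier by itself moves by 3.0 kcal/mol in the median, at least twice as far as a gap (0.3 kcal/mol); these numbers leave aside how near the harmonic treatment comes to the truth.

For this pair the gap's move is 0.1 kcal/mol: within the 0.8 kcal/mol that covers eight cases of ten; and the order stands: the lower barrier is the 3-cyanophenyl member's in electronic energy and in free energy.

How often such an estimate holds was counted on some computed cases of the class; for further cases it may hold less often.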